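Notes on one reaction run with four groups. The position that varies is the group on the methylene carbon next to the alkyne, and the groups tried there are trifluoromethoxy, trifluoromethyl, oxazol-2-yl and fluoro. The other partner is the same every time: `CC(=O)/C(C)=[S+]/[O-]`. It has an acetyl group and a methyl group on a carbon that is double-bonded to a positively charged sulfur, and that sulfur carries a negatively charged oxygen.

Written out with labels for the trifluoromethoxy member, the reaction is `CC(=O)/[C:8](C)=[S+:9]/[O-:1].FC(F)(F)OC[C:3]#[CH:2]>>CC(=O)[C@@:8]1(C)[S:9][O:1][CH:2]=[C:3]1COC(F)(F)F`. The other three members use the same labels on the reacting atoms, and one set of names serves for all of them.

Reading across the arrow: O1 sits on S9, and C8 is double-bonded to S9. On the alkyne, C2 is the terminal carbon with its hydrogen, and C3 is the inner carbon that carries the methylene. Two bonds form, C8-C3 and O1-C2. The product ring has five atoms, running C8, S9, O1, C2, C3 and back to C8. C8-S9 drops to a single bond. C3-C2 is drawn triple on the left and double on the right. The formal charges on S9 and O1 are gone in the product as drawn. At the transition state the reacting atoms form a ring of five atoms in every member, and ring size gives no way of sorting this set.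

What differs is the alkyne partner: `[CH:2]#[C:3]COC(F)(F)F`, `[CH:2]#[C:3]CC(F)(F)F`, `[CH:2]#[C:3]Cc1ncco1` and `[CH:2]#[C:3]CF`. The varied group stands on no reacting atom. It hangs on the methylene carbon, and that methylene is bonded to C3. In C8-C3 the alkyne carbon is bonded directly to the methylene. In O1-C2 the alkyne carbon is bonded to C3, which stands between it and the methylene.

Two ways of grouping the members come straight from the drawings. By the atom that touches the methylene: carbon in trifluoromethyl and oxazol-2-yl, oxygen in trifluoromethoxy, fluorine in fluoro. By fluorine count: three in trifluoromethoxy and in trifluoromethyl, one in fluoro, none in oxazol-2-yl. In trifluoromethoxy the three fluorines stand on a carbon bonded to the oxygen. In trifluoromethyl they stand on the carbon that touches the methylene. The oxazol-2-yl group brings a ring of five atoms of its own, joined through the carbon between its nitrogen and its oxygen.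

Open questions, to take one at a time. How high is the barrier for each group, and how wide is the spread over the four? What happens to the reaction energy from member to member? How long are the two forming bonds at the saddle point, and how far has each one come?

Energies now. The level is ωB97M-V/def2-TZVP//B3LYP-D3(BJ)/def2-SVP in the gas phase, the energies are given in electronic energy and a barrier is counted from the separated molecules, unless something else is named.

Take the two groups with three fluorines: the barrier in electronic energy above the separated molecules at ωB97M-V/def2-TZVP//B3LYP-D3(BJ)/def2-SVP in the gas phase for the trifluoromethoxy member, 23.3 kcal/mol, is lower than that for the trifluoromethyl member, 24.4 kcal/mol. The ring group and the single fluorine make the second pair: the barrier in electronic energy above the separated molecules at ωB97M-V/def2-TZVP//B3LYP-D3(BJ)/def2-SVP in the gas phase for the oxazol-2-yl member, 23.3 kcal/mol, and that for the fluoro member, 23.5 kcal/mol, are about the same. The spread over the set comes out as a range of 1.1 kcal/mol between the lowest and the highest value of the barrier in electronic energy above the separated molecules at ωB97M-V/def2-TZVP//B3LYP-D3(BJ)/def2-SVP in the gas phase in the series.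

Next quantity: the reaction energy. Each product has the ring of five atoms with C8-C3 and O1-C2 in place, and the group still on its methylene, now attached to the ring at C3. What does the calculation give for that ring closure, member by member? In rising order of the reaction energy in electronic energy between the separate, relaxed molecules of the two sides at ωB97M-V/def2-TZVP//B3LYP-D3(BJ)/def2-SVP in the gas phase: the trifluoromethoxy member, -51.6 kcal/mol, and the oxazol-2-yl member, -51.5 kcal/mol, and the fluoro member, -50.7 kcal/mol, about the same; the trifluoromethyl member, -49.2 kcal/mol.

That leaves the saddle point and its two forming bonds. How long are they in each member? The optimised structures of the pair with three fluorines have C8-C3 at 2.32 Å and O1-C2 at 2.04 Å at the transition state of the trifluoromethoxy member, and C8-C3 at 2.33 Å and O1-C2 at 2.03 Å at the transition state of the trifluoromethyl member. The second pair has C8-C3 at 2.32 Å and O1-C2 at 2.03 Å at the transition state of the oxazol-2-yl member, and C8-C3 at 2.31 Å and O1-C2 at 2.05 Å at the transition state of the fluoro member.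

A distance leaves open how much bonding each contact has gained, and the two contacts join different atoms. Which of the two new bonds has come further in each member? Bond orders are the measure for that question, and the bond orders are of Wiberg's kind, in the IAO basis, at B3LYP-D3(BJ)/def2-SVP.

Starting with the trifluoromethoxy group, C8-C3 has made 29% of its change in bond order at the transition state of the trifluoromethoxy member, and O1-C2 has made 32% of its change in bond order. At the transition state of the trifluoromethoxy member, O1-C2 and C8-C3 are about equally far along.

Same question for the trifluoromethyl group: C8-C3 has made 30% of its change in bond order at the transition state of the trifluoromethyl member, and O1-C2 has made 33% of its change in bond order. At the transition state of the trifluoromethyl member, O1-C2 and C8-C3 are about equally far along.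

On to the ring group, where C8-C3 has made 30% of its change in bond order at the transition state of the oxazol-2-yl member, and O1-C2 has made 33% of its change in bond order. O1-C2 and C8-C3 are about equally far along at the transition state of the oxazol-2-yl member.

The fluoro group comes next: C8-C3 has made 30% of its change in bond order at the transition state of the fluoro member, and O1-C2 has made 32% of its change in bond order. O1-C2 and C8-C3 are about equally far along at the transition state of the fluoro member.

One question remains: where on the path do these saddle points lie? The transition state is early in all four members.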